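Faced with `COC(=O)C[C:7]#[N+:2][S-:8].C/[CH:1]=[CH:4]/CC#N>>COC(=O)C[C:7]1=[N:2][S:8][C@@H:4](CC#N)[C@@H:1]1C`, does one transition state close both C7-C1 and S8-C4? The forecaster thought that one would, and it reasoned that the two bonds need not form to the same extent.

The step drawn here, read from left to right, is a 1,3-dipolar cycloaddition of a nitrile sulfide to an alkene.

Partner A is `COC(=O)C[C:7]#[N+:2][S-:8]`, which bears N2, C7 and S8, and partner B is `C/[CH:1]=[CH:4]/CC#N`, which bears C1 and C4. In partner A, N2 stands between C7 and S8, with a formal positive charge on N2 and a formal negative charge on S8. C7 bears a methylene group that leads to the ester group. In partner B, C1 bears a methyl group and C4 bears a cyanomethyl group. The product holds a five-membered ring. C7-C1 and S8-C4 form, C7-N2 drops to a double bond, and C1-C4 drops to a single bond.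

What could somebody say from these drawings alone? The forecaster reasoned that the carbon end of the dipole would bond the more tightly. It reasoned that the large, diffuse sulfur would reach its partner from a greater distance. The forecaster expected S8-C4 to be the longer of the two forming bonds at the saddle point. It judged that the substituents would leave the electronic picture nearly unchanged. The forecaster argued that both substituted alkene carbons would add some cost as the dipole approached. It reasoned that the high reactivity of the dipole should still keep the barrier in check. The forecaster assumed that forming two bonds from this dipole would release a great deal of energy, and that such a step should have an early transition state.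

What is the shape of the path? The path has a single stage.

What has to be known next is how long each forming bond is at the saddle point. The goal is a C7-C1 distance of 1.53 Å at the product end of the path, and the saddle point has a C7-C1 distance of 2.21 Å at the transition state. The forecast of 2.25 Å for C7-C1 is 0.04 Å longer than the calculated value and counts as a hit.

At the sulfur end, the goal is an S8-C4 distance of 1.86 Å at the product end of the path, and the saddle point has an S8-C4 distance of 2.77 Å at the transition state. The forecast of 2.55 Å for S8-C4 is 0.22 Å shorter than the calculated value.

Distances are one measure, and a sceptic will ask for a second one. By bond order is meant the Wiberg bond order in the IAO basis, by charge the IAO charge, at B3LYP-D3(BJ)/def2-SVP. The saddle point carries C7-C1 with a bond order of 0.29 at the transition state and S8-C4 with a bond order of 0.25. Among the bonds already present, the same structure has C7-N2 with a bond order of 2.18 and C1-C4 with a bond order of 1.61. C7-C1 stands at 30% of its change in bond order, and S8-C4 stands at 26% of its change in bond order. On average the two forming bonds stand at 28% of their change in bond order. The blind forecast that the transition state would be early holds: this is an early transition state.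

Does charge pass between the partners at that point? The calculation assigns a net charge of 0.00 e on partner A at the transition state and a net charge of 0.00 e on partner B at the transition state.

How do the frontier orbitals of the two partners face each other? The gap from the HOMO of partner B to the LUMO of partner A at B3LYP-D3(BJ)/def2-SVP, 6.7 eV, is larger than the gap from the HOMO of partner A to the LUMO of partner B at B3LYP-D3(BJ)/def2-SVP, 5.9 eV.

What does it cost to bring the partners into this geometry, and what comes back? Barriers are counted from the separated molecules; unless something else is named they are given in electronic energy, in the gas phase, at ωB97M-V/def2-TZVP//B3LYP-D3(BJ)/def2-SVP. The electronic distortion energy of partner A at B3LYP-D3(BJ)/def2-SVP in the gas phase, 17.5 kcal/mol, is larger than that of partner B, 7.6 kcal/mol. Against that stands an electronic interaction energy of -25.2 kcal/mol between the two distorted partners at the transition state at B3LYP-D3(BJ)/def2-SVP in the gas phase.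

And the step as a whole? It comes to a -55.3 kcal/mol reaction energy in electronic energy between the separate, relaxed molecules of the two sides at ωB97M-V/def2-TZVP//B3LYP-D3(BJ)/def2-SVP in the gas phase.

One question remains: how high is the climb? With the saddle point and the minima on both sides kept as optimised at B3LYP-D3(BJ)/def2-SVP, the barrier in electronic energy above the separated molecules in the gas phase comes to 13.1 kcal/mol at B3LYP/6-31G(d), 6.9 kcal/mol at ωB97X-D/6-311+G(d,p), 4.8 kcal/mol at ωB97X-D/def2-SVP and 6.0 kcal/mol at ωB97M-V/def2-TZVP. The blind forecast of 13.0 kcal/mol for the barrier in electronic energy above the separated molecules at ωB97M-V/def2-TZVP//B3LYP-D3(BJ)/def2-SVP in the gas phase lies 7.0 kcal/mol over the calculated value.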